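Let us begin with what the forecaster could see, and what it could not. It had the two structures, the bonds that change, the level and the medium. It had no number from the calculation: no energy, no length, no bond order. You are in the same seat now. Look at the step as drawn: `C/[C:3]([CH3:9])=[C:1](\c1ccc(Br)cc1)[CH:8]=[O:2]>>C[C:3](=[CH2:9])/[C:1](c1ccc(Br)cc1)=[CH:8]\[OH:2]`.

Read the left side first. C1 carries the bromophenyl ring and is double-bonded to C3. C3 carries two methyl groups, and C9 is the carbon of one of them. C8 is the carbonyl carbon, joined to C1, and O2 is its oxygen. Which hydrogen moves? H9, which sits on C9 on the left and on O2 on the right. The step drawn here, read from left to right, is a [1,5] sigmatropic shift of hydrogen from a methyl group, cis to the carbonyl group, to the oxygen of an enone or enal, giving a dienol.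

Now count what changes in the drawing. H9-C9 breaks and H9-O2 forms. Reading along the chain, C9-C3 rises to a double bond, C3-C1 drops to a single bond, C1-C8 rises to a double bond and C8-O2 drops to a single bond. You can check each of these against the two structures.

What would somebody make of this with no computer at hand? The forecaster reasoned that the step would run uphill, since a strong carbon-oxygen double bond would give way to a weaker carbon-oxygen single bond. It concluded that the transition state should look like the dienol more than like the enal. It pictured H9-C9 as stretched and H9-O2 as forming at that point. The forecaster argued that the barrier would have to pay for breaking H9-C9 with no catalyst to help, and that the product would lie above the reactant in energy. From all this the forecaster guessed a figure for the barrier and a length for each of the two bonds to H9, and it judged the transition state to be late.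

Now to the calculation, and to the climb. Unless the sentence names something else, read every energy as electronic energy at ωB97M-V/def2-TZVP on geometries from B3LYP-D3(BJ)/def2-SVP in the gas phase and every barrier as measured from the reactant at its lowest located minimum. How high is it, and how much does the answer depend on the method? One set of structures, the saddle point and the minima on both sides as optimised at B3LYP-D3(BJ)/def2-SVP, gives a barrier in electronic energy above the reactant at its lowest located minimum in the gas phase of 25.4 kcal/mol at B3LYP-D3(BJ)/def2-SVP, 29.1 kcal/mol at B3LYP-D3(BJ)/6-31G(d), 23.7 kcal/mol at PBE0-D3(BJ)/def2-SVP, 28.7 kcal/mol at ωB97X-D/def2-TZVP and 28.6 kcal/mol at ωB97M-V/def2-TZVP. On the height of the climb, the blind forecast of 36.0 kcal/mol for the barrier in electronic energy above the reactant at its lowest located minimum at ωB97M-V/def2-TZVP//B3LYP-D3(BJ)/def2-SVP in the gas phase turned out 7.4 kcal/mol too high.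

And the far end of the step? Next comes a reaction energy of 6.8 kcal/mol in electronic energy between the reactant and the product, each at its lowest located minimum at ωB97M-V/def2-TZVP//B3LYP-D3(BJ)/def2-SVP in the gas phase.

What happens to the barrier when the surroundings of the molecule change? At B3LYP-D3(BJ)/def2-SVP, in electronic energy, a conductor-like polarizable continuum model of toluene in place of the gas phase moves the barrier, counted from the reactant at its lowest located minimum, by 0.4 kcal/mol: the two values count as about the same. And with other surroundings? At B3LYP-D3(BJ)/def2-SVP, in electronic energy, a conductor-like polarizable continuum model of acetonitrile in place of the gas phase moves the barrier, counted from the reactant at its lowest located minimum, by 0.7 kcal/mol: the two values count as about the same.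

Leave the energies and go to the geometry. Where does H9 stand at the top of the climb? Take the bond that breaks. The optimised structures have H9-C9 at 1.10 Å at the reactant end of the path, set against H9-C9 at 1.39 Å at the transition state. The forecast of 1.40 Å for H9-C9 turned out 0.01 Å too long, which counts as a hit. Then take the bond that forms. The calculation has H9-O2 at 0.97 Å at the product end of the path, set against H9-O2 at 1.25 Å at the transition state. The forecast of 1.25 Å for H9-O2 turned out exactly right, which counts as a hit.

Lengths are one view, and electrons are another. By bond order is meant the Wiberg bond order in the IAO basis, by charge the IAO charge, at B3LYP-D3(BJ)/def2-SVP. How is charge shared out among the three atoms involved? The moving hydrogen has a charge of 0.16 e on H9 at the reactant end of the path and a charge of 0.27 e on H9 at the transition state. The atom it leaves has a charge of -0.39 e on C9 at the reactant end of the path and a charge of -0.45 e on C9 at the transition state. The atom it lands on has a charge of -0.40 e on O2 at the reactant end of the path and a charge of -0.41 e on O2 at the transition state.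

What do the bonds themselves look like at the saddle point? The two bonds to the moving hydrogen show a bond order of 0.43 for H9-C9 and a bond order of 0.42 for H9-O2. Along the chain, the structure carries a bond order of 1.38 for C9-C3 and a bond order of 1.37 for C1-C8. Beside them stand a bond order of 1.31 for C3-C1 and a bond order of 1.44 for C8-O2.

Does the path pause anywhere? The path has a single stage. How far have the two main bonds come? H9-C9 stands at 55% of its change in bond order at the transition state, and H9-O2 stands at 51% of its change in bond order. The two forming and breaking bonds have made 53% of their change in bond order on average, with a synchronicity of 0.96 at the transition state. At the transition state, H9-C9 and H9-O2 are about equally far along. As for the position of the transition state, the blind forecast that the transition state would be late does not hold: the saddle point is central.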